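Look at the reaction as drawn: `Clc1cccc(-c2cn[c:8]([N:1]=[N+:5]=[N-:6])[n:7]c2)c1>>Clc1cccc(-c2cn[c:8]3[n:1][n:5][n:6][n:7]3c2)c1`.

The step drawn here, read from left to right, is an azide-tetrazole ring closure.

Which bonds have to be made and broken? One bond forms, N7-N6, and none breaks. Where do those two atoms start out? N7 is a nitrogen of the six-membered pyrimidine ring, bonded to C8, the ring carbon that stands between N7 and the other ring nitrogen. N6 is the terminal atom of the azide group on C8, a chain that runs N1, N5, N6 with N1 bonded to C8, a formal positive charge on N5 and a formal negative charge on N6. Across the ring from C8, the pyrimidine carries a meta-chlorophenyl group.

What else changes in the drawing? C8-N1, a single bond in the azide, gains double-bond character. N5-N6 is drawn double in the azide, and in the product it is a bond of the new ring. And what does the product look like? C8, N1, N5, N6 and N7 make up a five-membered ring, which shares C8 and N7 with the pyrimidine ring. N7 has bonds to C8, N6 and a ring carbon, and the drawing of the product carries no formal charges.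

Each barrier stands above the reactant at its lowest located minimum; one level serves throughout, B3LYP-D3(BJ)/def2-SVP, and the energies are electronic; nothing was optimised in a solvent model: the gas-phase geometries are kept, and the energy in such a model is computed on them as they are. This step has a barrier of 25.0 kcal/mol in the gas phase and one of 24.0 kcal/mol in a conductor-like polarizable continuum model of toluene, a shift of -1.0 kcal/mol with the change of medium. Among the steps counted for the class, 414 in all, the shifts centre on a median of -0.6 kcal/mol, with eight of ten inside -0.9 kcal/mol to -0.2 kcal/mol; this step is one of the counted; it lies below that span. Where a further step of this class comes in, the estimate of the barrier in the conductor-like model of toluene is the value in the gas phase less 0.6 kcal/mol; the margin that goes with the estimate is 0.4 kcal/mol, the farthest that the span runs from its median; the margin tells how well the one medium's barrier can stand in for the other's, nothing on the continuum model's accuracy; at 0.4 kcal/mol the margin is over half of the median's 0.6 kcal/mol: the rule says which way the barrier shifts rather than how far. Worked through for this step, 25.0 kcal/mol less 0.6 kcal/mol equals 24.4 kcal/mol; the calculation in the conductor-like model of toluene gives 24.0 kcal/mol; the gap, 0.4 kcal/mol, lies inside the margin; with nothing taken off the gap would be 1.0 kcal/mol; a step past the span's end nearer the median may still be inside the margin, which goes by the longer side.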